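Substituents first, read off the drawing: a tert-butoxy group on one ring carbon and a methyl group on another, in `CC(C)(C)O[C:6]1=[CH:7][C@H:1](C)[N:9]=[N:5][CH2:2]1>>CC(C)(C)O[C:6](/[CH:7]=[CH:1]\C)=[CH2:2].[N:5]#[N:9]`. The step drawn here, read from left to right, is a retro-Diels-Alder loss of dinitrogen from a 3,6-dihydropyridazine to a diene.

The reactant's ring has six members, in the order C6, C7, C1, N9, N5, C2, and C2 closes back onto C6. C1 is a stereocentre: it carries the methyl group and one hydrogen, and it is bonded to N9. C2 is a methylene carbon bonded to N5, with two hydrogens and no other group. N5 and N9 are joined by a double bond, so each end of that nitrogen pair sits on a saturated ring carbon. C6 carries the oxygen of the tert-butoxy group and has no hydrogen. C7 carries one hydrogen and shares the ring's one carbon-carbon double bond with C6.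

Two bonds break: C1-N9 and C2-N5. N5 and N9 leave as dinitrogen, and N5-N9, double in the ring, is triple in that small molecule. Three bonds in the carbon frame change order: C7-C6 drops to a single bond, C1-C7 rises to a double bond, and C6-C2 rises to a double bond. The open-chain product is new in those two double bonds. C2 is now a methylene end, C6 bears the tert-butoxy group between the two double bonds, and C1 bears the methyl group and one hydrogen and is no longer a stereocentre. The product is drawn with C6 and the methyl group cis across C1-C7.

Gas phase, electronic energies, barriers from the reactant at its lowest located minimum; the geometries come from B3LYP-D3(BJ)/def2-SVP. From B3LYP-D3(BJ)/def2-SVP to B3LYP-D3(BJ)/def2-TZVP this step's barrier goes from 13.6 kcal/mol to 11.7 kcal/mol: by -1.9 kcal/mol. The 326 steps of its class computed alike show -1.7 kcal/mol in the median for that change, eight of ten between -2.0 kcal/mol and -1.2 kcal/mol: this step lies inside that span. Add the class's median to a barrier at B3LYP-D3(BJ)/def2-SVP: in eight of ten or more of these steps the sum lay within 0.5 kcal/mol of the barrier at B3LYP-D3(BJ)/def2-TZVP; on a next step of the class allow for as much. Held against this step: the sum, 11.9 kcal/mol, lies 0.2 kcal/mol from the barrier at B3LYP-D3(BJ)/def2-TZVP, 11.7 kcal/mol: inside the allowance.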